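What the forecaster could see: the structures, the bonds that change, the level, the medium and the question asked. What it could not see: any number from the calculation. The step as drawn is `O=C(N(C)Cc1ccc(cc1)F)[C@@]1(c2cc(c(Cl)cc2)Cl)C[C@H]1C[N:1](CCC[CH2:4][Br:7])CCC>>c1(CN(C([C@@]2(c3cc(Cl)c(cc3)Cl)C[C@H]2C[N+:1]2(CCC)[CH2:4]CCC2)=O)C)ccc(cc1)F.[Br-:7]`.

The change drawn is a displacement of bromide by an amine of the same chain, which closes a ring. N1 carries a propyl group, a methylene joined to the cyclopropane ring, and a four-carbon chain whose terminal carbon is C4. Br7 sits on C4. Two bonds change: N1-C4 forms and C4-Br7 breaks. The reactant is neutral. The product has a five-membered ring around a positively charged nitrogen, next to a bromide anion.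

The forecaster reasoned that two neutral ends would become a cation and an anion. It reasoned that the transition state would have to pay for that separation of charge with nothing around it to help. The forecaster expected a late transition state for that reason. A fairly basic nitrogen and an open primary carbon at C4 should ease the barrier. The tether was thought to cost only the freezing of some rotors. The forecaster thought the large molecule could also ease the charges from within. Against that, the forecaster reasoned that the short tether would bend the attack away from a straight line. It judged that bromide would stay within the attraction of the new ammonium centre, which should help somewhat. The forecaster weighed these against each other and named one figure for the barrier. The forecaster expected a late transition state to stretch C4-Br7 well beyond its normal length. N1-C4 should be fairly advanced, though clearly longer than a finished bond.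

A neural network potential named OrbMol v2 yielded both energies and geometries. Counting starts at the minimum at the start of the path, with gas-phase free energy (1 atm, 298 K, Grimme's treatment of low modes), unless noted.

The ring closure comes out with a 22.9 kcal/mol barrier. The blind guess of 24.0 kcal/mol for the barrier turned out 1.1 kcal/mol too high. The same step carries a 1.3 kcal/mol reaction energy, from start to end of the path, the products lying together as an ion pair. The path began from a single starting conformer.

Now the geometry. For the breaking bond the calculation places C4-Br7 at 1.96 Å in the path's first minimum and C4-Br7 at 2.50 Å at the saddle. The guess of 2.55 Å for C4-Br7 ended up 0.05 Å too long. For the forming bond the computed structure has N1-C4 at 1.51 Å at the path's end.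

The Wiberg bond orders come from GFN2-xTB. How far have the two bonds changed? The computed structure has a bond order of 0.32 for N1-C4 in the transition structure and a bond order of 0.56 for C4-Br7. These bond orders put the transition state earlier than the late one the forecaster expected. The length of the forming bond comes out as N1-C4 at 2.08 Å at the saddle. The guess of 2.02 Å for N1-C4 ended up 0.06 Å too short. The potential was trained to match ωB97M-V in def2-TZVPD. The reaction energy is uphill only because nothing solvates the ions in the gas phase: in a polar solvent such a ring closure runs downhill, to the ammonium salt.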